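`c1ccc(/[N:2]=[CH:7]/[C:4]2=[C:5]([CH3:9])CCC2)cc1`

Bonds to make and break: H9-N2 has to form and H9-C9 has to break, in `c1ccc(/[N:2]=[CH:7]/[C:4]2=[C:5]([CH3:9])CCC2)cc1>>c1ccc([NH:2]/[CH:7]=[C:4]2/CCC[C:5]2=[CH2:9])cc1`. The step drawn here, read from left to right, is a [1,5] sigmatropic shift of hydrogen from a methyl group, cis to the imine carbon and facing the lone pair of nitrogen, to the nitrogen of a 1-azadiene, giving a dienamine.

Start with the reactant. It's a five-membered carbocycle with one ring double bond, between C4 and C5; the other three ring carbons are methylene groups. C5 carries the methyl carbon C9, and H9 is one of the three hydrogens on C9. C4 carries the imine carbon C7, which bears one hydrogen and is double-bonded to N2. N2 bears a phenyl ring and has no hydrogen of its own. Note the chain of five heavy atoms: C9, C5, C4, C7, N2, with C9 and N2 as its two ends. H9 is the only atom that changes partner. In the same step, C9-C5 rises to a double bond, C4-C7 rises to a double bond, and C5-C4 and C7-N2 each drop to a single bond. What's new in the product: the ring carries two exocyclic double bonds on neighbouring atoms, with C9 now a methylene end on C5, and N2 now bears the former H9 alongside phenyl and C7.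

In the steps of this class one molecule passes through the saddle point; either barrier is a height above the reactant at its lowest located minimum; energies, harmonic frequencies and geometries are from B3LYP-D3(BJ)/def2-SVP, the gas ideal, 1 atm, 298.15 K. The Gibbs free energy of activation is the electronic barrier plus the changes in zero-point energy and thermal enthalpy, plus the entropy term, which is minus the temperature times the change in entropy. On this step a correction of -1.8 kcal/mol links the electronic barrier, 28.8 kcal/mol, to the barrier in free energy, 27.0 kcal/mol. The median of the corrections over 193 counted steps of this class is -1.8 kcal/mol; between -2.2 kcal/mol and -1.2 kcal/mol lie four of five; the step told here lies inside that range. Expect a further step's barrier in free energy to be its electronic barrier less 1.8 kcal/mol, with a margin of 0.6 kcal/mol, as in at least four of five counted steps of the class. Applied here the rule yields 27.0 kcal/mol, the calculation 27.0 kcal/mol; that leaves 0.0 kcal/mol, which is inside the margin.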